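A: The forecaster saw only the drawn structures, the list of bonds that change, the level and the medium. It saw no number of the calculation. The reactant is `[H]/N=C(/N)[C:5](N)([C:7]#N)[C-:6]=[NH2+:8]` and the product is `[H]/N=C(N)\[C:5](N)=[C:6](\[C:7]#N)[NH2:8]`.

B: What can be read off the drawing alone?

A: C5 carries an amino group, an amidine group and the cyano group, whose carbon is C7. Next to it, C6 is drawn with a negative formal charge and N8 with a positive one. The cyano group changes place: C5-C7 breaks and C6-C7 forms. The three reacting carbons make a ring of three atoms at the saddle point.

B: And how did the forecaster get from there to a barrier?

A: The forecaster pictured C7 bridging the two carbons, partly bound to both. It reasoned that a cyano group should migrate readily, because its triple bond could take up electron density while it bridges. Against that, the forecaster argued that the amino group on C6 would steady that carbon and make it costly to disturb. On balance the forecaster expected a barrier between that of a hydrogen shift and that of an alkyl shift.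

B: What about the geometry?

A: The forecaster expected both partial bonds to be stretched almost evenly, with the breaking bond the shorter of the two. It reasoned that a strongly favourable step should pull the saddle point somewhat toward the reactant. The transition state as a whole was expected to be central.

B: Then let us go to the calculated saddle point. Where does the new bond stand?

A: The calculation gives C6-C7 at 1.67 Å at the transition state, and the forecast of 2.00 Å for C6-C7 was 0.33 Å too long.

B: And the bond that is given up?

A: The calculation gives C5-C7 at 1.64 Å, and the forecast of 1.90 Å for C5-C7 was 0.26 Å too long.

B: Lengths are one gauge. What do the bond orders say?

A: A word on terms: by bond order is meant the Wiberg bond order in the IAO basis, by charge the IAO charge, at B3LYP-D3(BJ)/def2-SVP. The calculated saddle point has a C6-C7 bond order of 0.62 at the transition state and a C5-C7 bond order of 0.65.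

B: How far along is each of them in its change?

A: By the calculation, C6-C7 stands at 56% of its change in bond order, and C5-C7 stands at 35% of its change in bond order. For the pair, on average the two forming and breaking bonds stand at 45% of their change in bond order.

B: What does that make of the position of the transition state?

A: On the position: the blind forecast that the transition state would be central holds: the transition state is central.

B: Is there anything between the two ends of the path?

A: According to the calculation, the path has a single stage.

B: Now the energies. How are they counted?

A: The convention is this: barriers are counted from the minimum at the reactant end of the path; unless something else is named they are given in electronic energy, in the gas phase, at M06-2X/def2-TZVP//B3LYP-D3(BJ)/def2-SVP. For the step as a whole the calculation gives a -37.5 kcal/mol reaction energy in electronic energy between the minima at the two ends of the path at M06-2X/def2-TZVP//B3LYP-D3(BJ)/def2-SVP in the gas phase.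

B: How high is the climb, and do the functionals give one value?

A: The calculation gives a barrier in electronic energy above the minimum at the reactant end of the path at B3LYP-D3(BJ)/def2-SVP in the gas phase that comes to 24.6 kcal/mol. A second functional yields a barrier in electronic energy above the minimum at the reactant end of the path at ωB97M-V/def2-TZVP//B3LYP-D3(BJ)/def2-SVP in the gas phase that comes to 29.6 kcal/mol. The third calculation gives a barrier in electronic energy above the minimum at the reactant end of the path at M06-2X/def2-TZVP//B3LYP-D3(BJ)/def2-SVP in the gas phase that comes to 27.4 kcal/mol.

B: And the verdict?

A: On the barrier: the blind forecast of 18.0 kcal/mol for the barrier in electronic energy above the minimum at the reactant end of the path at M06-2X/def2-TZVP//B3LYP-D3(BJ)/def2-SVP in the gas phase was 9.4 kcal/mol too low.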